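Student: Which bonds have to be made and broken in `C[C@H]1[C@@H](C=O)[C@@H:7]2[N:5]=[N:8][C@@:4]1(C)[N:3]=[N:6]2>>C[C@H]1[C@@H](C=O)[CH:7]=[N:5][N:8]=[C:4]1C.[N:6]#[N:3]`, and what is each molecule on the two sides?

Tutor: C4-N3 and N6-C7 are the two bonds that have to break, and the bonds made are extra links between atoms already bonded. The step drawn here, read from left to right, is a retro-Diels-Alder loss of dinitrogen from the bicyclic adduct of an azine and an alkene. The skeleton of the reactant has eight ring atoms: two bridgehead carbons joined by three bridges of two atoms each. Those bridgeheads are C4, which carries a methyl group, and C7, which carries a hydrogen. One bridge runs from C4 through N3 and N6 to C7, with a double bond between the two nitrogens. A second runs from C4 through N8 and N5 to C7, also with a nitrogen-nitrogen double bond. The third bridge consists of two saturated carbons, each with one hydrogen: the one bonded to C4 bears a methyl group, and the one bonded to C7 bears a formyl group. N3 and N6 leave as `[N:6]#[N:3]`, and N3-N6 rises to a triple bond. The other product, `C[C:4]1=[N:8][N:5]=[CH:7][C@H](C=O)[C@@H]1C`, is a single ring of six atoms, four carbons and two neighbouring nitrogens. In that ring, C4-N8 rises to a double bond, C7-N5 rises to a double bond, and N5-N8 drops to a single bond.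

Both levels are run on one set of geometries, from B3LYP-D3(BJ)/def2-SVP; by reaction energy is meant the difference between the separate, relaxed molecules of the two sides; all energies are electronic energies in the gas phase. For this step the calculation gives a reaction energy of -39.5 kcal/mol at M06-2X/def2-TZVP and of -37.7 kcal/mol at ωB97M-V/def2-TZVP: a shift of +1.8 kcal/mol. Within the class, over 538 counted steps, the shift has its median at +2.1 kcal/mol; +1.8 kcal/mol to +2.5 kcal/mol holds eight of ten; this step, one of those counted, lies at the lower end of that span. As to a further step of the class, its reaction energy at M06-2X/def2-TZVP plus 2.1 kcal/mol stands for the one at ωB97M-V/def2-TZVP, allowing 0.4 kcal/mol (how far that span reaches from its median); the margin is on the shift between the two levels alone, not on how accurate either level is. On this step: -39.5 kcal/mol plus 2.1 kcal/mol gives -37.4 kcal/mol; at ωB97M-V/def2-TZVP the calculation gives -37.7 kcal/mol, 0.3 kcal/mol away, inside the margin.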